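`N#Cc1ccc[c:2](=[O:7])[nH:1]1.[OH2:3]`

The ring nitrogen N1 of the pyridine-type ring carries H1, the neighbouring ring carbon C2 carries O7 as a carbonyl oxygen, and the ring carbon on the other side of N1 bears the cyano group. A water molecule, with O3 and H3, is the second partner, and the step is drawn as `N#Cc1ccc[c:2](=[O:7])[nH:1]1.[OH2:3]>>N#Cc1ccc[c:2]([OH:7])[n:1]1.[OH2:3]`. Reading the two sides against each other, H1-N1 breaks and H1-O3 forms, while O3-H3 breaks and O7-H3 forms. C2-O7 drops to a single bond. The step drawn here, read from left to right, is a tautomerisation by a 1,3-proton shift over one relay molecule.

How high is the barrier of this step? In which kind of energy is that height stated, and from which starting point is it counted? The convention comes at the outset: energies are given in electronic energy at ωB97M-V/def2-TZVP//B3LYP-D3(BJ)/ma-def2-SVP (with p functions on hydrogen) in a conductor-like polarizable continuum model of water and a barrier is counted from the separated molecules, unless something else is named; the geometries were optimised in that medium too.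

On that convention, the calculation finds an 8.8 kcal/mol barrier at ωB97M-V/def2-TZVP//B3LYP-D3(BJ)/ma-def2-SVP (with p functions on hydrogen) in a conductor-like polarizable continuum model of water, in electronic energy, above the separated molecules. The next term is zero-point energy, and the saddle point then stands at a 6.9 kcal/mol barrier at ωB97M-V/def2-TZVP//B3LYP-D3(BJ)/ma-def2-SVP (with p functions on hydrogen) in a conductor-like polarizable continuum model of water, in electronic energy with zero-point energy, above the separated molecules. Enthalpy comes next, with a 5.5 kcal/mol barrier at ωB97M-V/def2-TZVP//B3LYP-D3(BJ)/ma-def2-SVP (with p functions on hydrogen) in a conductor-like polarizable continuum model of water, in enthalpy, above the separated molecules. Free energy then gives a 16.8 kcal/mol barrier at ωB97M-V/def2-TZVP//B3LYP-D3(BJ)/ma-def2-SVP (with p functions on hydrogen) in a conductor-like polarizable continuum model of water, in free energy (harmonic, 1 atm), above the separated molecules.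

The treatment of low modes after Grimme gives each vibration an entropy between that of a harmonic oscillator and that of a free rotor, nearer the rotor the softer the vibration, while zero-point energy and enthalpy stay harmonic. With that treatment the saddle point stands at a 16.9 kcal/mol barrier at ωB97M-V/def2-TZVP//B3LYP-D3(BJ)/ma-def2-SVP (with p functions on hydrogen) in a conductor-like polarizable continuum model of water, in free energy (low modes after Grimme, 1 atm), above the separated molecules.

The standard state is the last setting to change. The harmonic treatment on the new standard state comes to a 14.9 kcal/mol barrier at ωB97M-V/def2-TZVP//B3LYP-D3(BJ)/ma-def2-SVP (with p functions on hydrogen) in a conductor-like polarizable continuum model of water, in free energy (harmonic, 1 M), above the separated molecules. The low-mode treatment on that standard state comes to a 15.0 kcal/mol barrier at ωB97M-V/def2-TZVP//B3LYP-D3(BJ)/ma-def2-SVP (with p functions on hydrogen) in a conductor-like polarizable continuum model of water, in free energy (low modes after Grimme, 1 M), above the separated molecules.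

Every barrier so far starts from the separated molecules. The two partners also form a complex, and that complex offers a second starting point. How far apart do the two zeros lie? Counted from the complex of the two partners the barrier in electronic energy at B3LYP-D3(BJ)/ma-def2-SVP (with p functions on hydrogen) in a conductor-like polarizable continuum model of water is 5.8 kcal/mol higher than counted from the separated molecules. One caution: in a basis of this size each partner borrows the other's basis functions once the two are close, which lowers the complex and the transition state by a few kcal/mol against the separated molecules (basis-set superposition).

From the complex, the calculation shows a 14.4 kcal/mol barrier at ωB97M-V/def2-TZVP//B3LYP-D3(BJ)/ma-def2-SVP (with p functions on hydrogen) in a conductor-like polarizable continuum model of water, in electronic energy, above the complex of the two partners. The free-energy count from the same zero comes to an 11.9 kcal/mol barrier at ωB97M-V/def2-TZVP//B3LYP-D3(BJ)/ma-def2-SVP (with p functions on hydrogen) in a conductor-like polarizable continuum model of water, in free energy (harmonic, 1 atm), above the complex of the two partners.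

Where does the step lead? It ends at `N#Cc1ccc[c:2]([OH:7])[n:1]1`, with the former H3 on O7, and at a water molecule that now holds H1.

The step has a reaction energy of 1.5 kcal/mol at B3LYP-D3(BJ)/ma-def2-SVP (with p functions on hydrogen) in a conductor-like polarizable continuum model of water, in electronic energy, between the minima at the two ends of the path.

It also shows a reaction energy of -0.8 kcal/mol at ωB97M-V/def2-TZVP//B3LYP-D3(BJ)/ma-def2-SVP (with p functions on hydrogen) in a conductor-like polarizable continuum model of water, in electronic energy, between the minima at the two ends of the path.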